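The two bonds that have to be made in `C=CC[N+:8](=[CH2:4])[O-:9].COC[C:3]#[CH:6]>>C=CC[N:8]1[CH2:4][C:3](COC)=[CH:6][O:9]1` are C4-C3 and O9-C6, and the drawn structures show no bond that has to be broken outright. The step drawn here, read from left to right, is a 1,3-dipolar cycloaddition of a nitrone to an alkyne.

The nitrone `C=CC[N+:8](=[CH2:4])[O-:9]` is a neutral molecule with two formal charges: N8 carries the positive charge and O9 the negative one. N8 is bonded to three atoms: to O9 by a single bond, to C4 by a double bond, and to the carbon of an allyl group by a single bond. C4 is a methylene end with two hydrogens. The terminal double bond of the allyl group stands on neither side of the change and appears unaltered in the product. The alkyne `[CH:6]#[C:3]COC` is terminal. C6 is its end carbon and bears one hydrogen, while C3, the inner carbon of the triple bond, bears a methoxymethyl group, a methylene linked through oxygen to a methyl group.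

The pairing of the ends is fixed by the drawing: the methylene end C4 of the nitrone bonds to the substituted alkyne carbon C3, and the oxygen O9 bonds to the end carbon C6. At the saddle point the reacting atoms form a ring of five atoms. C4-N8 drops to a single bond, and the triple bond C3-C6 becomes a double bond. N8-O9 is drawn as a single bond on both sides.

The product `C=CC[N:8]1[CH2:4][C:3](COC)=[CH:6][O:9]1` carries no formal charges. Its new five-membered ring holds N8, C4, C3, C6 and O9, with the ring nitrogen N8 bearing the allyl group, C3 the methoxymethyl group and C6 its hydrogen.

Geometries from B3LYP-D3(BJ)/def2-SVP; on them electronic energies in the gas phase, barriers from the separated molecules. The barrier of this step: 5.4 kcal/mol at B3LYP-D3(BJ)/def2-SVP; 10.8 kcal/mol at ωB97M-V/def2-TZVP; the move, +5.4 kcal/mol. That move has a median of +4.8 kcal/mol in its class (194 steps computed alike) and runs from +3.5 kcal/mol to +5.6 kcal/mol in eight of ten: this step lies inside that span. The barrier at B3LYP-D3(BJ)/def2-SVP with the class's median added came within 1.3 kcal/mol of the barrier at ωB97M-V/def2-TZVP in eight of ten or more of these steps: allow for as much on a next step of the class. This step's own sum, 10.2 kcal/mol, misses its barrier at ωB97M-V/def2-TZVP by 0.6 kcal/mol: within the allowance.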